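In `O=[C:3]=[C:4](F)F` the carbon C4 carries two fluorine atoms and is doubly bonded to C3, which is doubly bonded to the oxygen. In `c1cc([C:8]#[CH:9])co1` the carbon C8 carries a furan ring, joined through a ring carbon one atom away from the ring oxygen, and C9 carries a hydrogen. C8 and C9 are linked by a triple bond. The two molecules combine in this step: `O=[C:3]=[C:4](F)F.c1cc([C:8]#[CH:9])co1>>O=[C:3]1[C:4](F)(F)[CH:9]=[C:8]1c1ccoc1`.

As drawn, from left to right, this step is a [2+2] cycloaddition of a ketene with an alkyne to a cyclobutenone.

Between the two sides, two new bonds form, C4-C9 and C3-C8. The double bond C4-C3 drops to a single bond. C8-C9 is drawn triple on the left and double on the right. The drawn product `O=[C:3]1[C:8](c2ccoc2)=[CH:9][C:4]1(F)F` holds a four-membered ring. In it the oxygen stays on C3, both fluorines stay on C4, the furan ring stays on C8 and the hydrogen stays on C9. C3 is bonded to C4 and C8, and C9 is bonded to C8 and C4.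

What the drawing leaves open is the path between the two sides. In what comes, the level is B3LYP-D3(BJ)/def2-SVP in the gas phase, the energies are given in electronic energy and a barrier is counted from the complex of the two partners, unless something else is named. The bond orders are of Wiberg's kind, in the IAO basis.

Where on the path does the transition state lie? The transition state comes at 19% of the stretch of the path in which the bonds change. The atoms to look at there are C3 and C8, and C4 and C9: the point at 19% of the stretch of the path in which the bonds change has an electronic energy at B3LYP-D3(BJ)/def2-SVP in the gas phase of 10.1 kcal/mol above the complex of the two partners, with 2.69 Å for C4-C9 (bond order 0.11), 1.92 Å for C3-C8 (0.37).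

How high is the climb to it? The calculation gives a 10.1 kcal/mol barrier in electronic energy above the complex of the two partners at B3LYP-D3(BJ)/def2-SVP in the gas phase. Beside it stands a 12.5 kcal/mol barrier in electronic energy above the complex of the two partners at ωB97M-V/def2-TZVP//B3LYP-D3(BJ)/def2-SVP in the gas phase.

How far have the bonds come at this transition state? Judged by how far the bond changes have come at the transition state, 24% on average (under 40% early, over 60% late), the transition state is early; the per cent of the stretch says where it lies on the way, which is another measure.

Which of C3-C8 and C4-C9 has come further there? At the transition state, C3-C8 is further along than C4-C9.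

Do C3-C8 and C4-C9 change together or one after the other? Along the path C3-C8 changes before C4-C9. Along the path the bonds change in one stage.

Where does each bond reach the midpoint of its change? C3-C8 is half changed at 24% of the stretch of the path in which the bonds change, and C4-C9 is half changed at 63% of that stretch.

Then the eye goes back to C4 and C9, and to C3 and C8: the point at 50% of the stretch of the path in which the bonds change has an electronic energy at B3LYP-D3(BJ)/def2-SVP in the gas phase of 4.6 kcal/mol above the complex of the two partners, with 2.45 Å for C4-C9 (bond order 0.37), 1.56 Å for C3-C8 (0.79).

The path goes on beyond the point at 50% of that stretch: the energy there is still 74.9 kcal/mol above the minimum at the product end of the path. The step as a whole has a reaction energy that comes to -70.3 kcal/mol in electronic energy between the minima at the two ends of the path at B3LYP-D3(BJ)/def2-SVP in the gas phase.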